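`CO[C:9](=O)[C@:5]1(C)[CH:2]=[CH:3][C:4](OC(C)C)=[CH:8]1>>CO[C:9](=O)[C@@H:8]1[C:5](C)=[CH:2][CH:3]=[C:4]1OC(C)C`

`CO[C:9](=O)[C@@:5]1(C)[CH:2]=[CH:3][C:4](c2cc(F)cc(F)c2)=[CH:8]1>>CO[C:9](=O)[C@H:8]1[C:5](C)=[CH:2][CH:3]=[C:4]1c1cc(F)cc(F)c1`

The two reactions drawn here belong to one class: read from left to right, each is a [1,5]-sigmatropic shift of an acyl group around a cyclopentadiene ring.

In both reactions the ring skeleton, the methyl group and the ester group stay the same. Each reactant is a cyclopentadiene with five ring carbons. In the isopropoxy member and the 3,5-difluorophenyl member alike, C5 is the saturated ring carbon: it carries the methyl group and the methyl ester, whose carbonyl carbon is C9. C5 is bonded to C2 and to C8, and the two ring double bonds are drawn at C3-C2 and C8-C4. In the same step C9-C8 forms and C9-C5 breaks, and the ester group passes from C5 to its ring neighbour C8. Around the ring, C5-C2 rises to a double bond, C3-C2 drops to a single bond, C4-C3 rises to a double bond and C8-C4 drops to a single bond. The one group that is changed stands on C4: an isopropoxy group, attached through oxygen, in the isopropoxy member, and a 3,5-difluorophenyl group, attached through a ring carbon, in the 3,5-difluorophenyl member. C4 itself neither gains nor loses a bond to C9. It is the direct neighbour of C8, the atom that gains the ester group, and C8 stands between it and C5, the atom that gives the ester group up. Each product is again a cyclopentadiene methyl ester, with the ester group and a hydrogen on the saturated carbon C8, the methyl group on C5 and the changed group on C4.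

The two barriers have the same kind of zero: the reactant at its lowest located minimum; at 1.0 kcal/mol or less a gap counts as too close to call; one set of geometries, from B3LYP-D3(BJ)/def2-SVP, serves both kinds of energy, and the harmonic frequencies come from there too; the level and the medium stay the same throughout: B3LYP-D3(BJ)/def2-SVP, in the gas phase; a free energy here means 298.15 K and an ideal gas at 1 atm for every molecule. The isopropoxy member comes to a barrier of 29.5 kcal/mol in electronic energy, the 3,5-difluorophenyl member to one of 26.5 kcal/mol: the two lie 3.0 kcal/mol apart, and the 3,5-difluorophenyl member has the lower barrier. In free energy one finds a barrier of 29.2 kcal/mol for the isopropoxy member and of 27.1 kcal/mol for the 3,5-difluorophenyl member; between the two lies a gap of 2.1 kcal/mol, the 3,5-difluorophenyl member being the lower. The change from electronic energy to free energy moves the isopropoxy member's barrier by -0.3 kcal/mol and the 3,5-difluorophenyl member's by +0.6 kcal/mol; the gap, the 3,5-difluorophenyl member's barrier less the isopropoxy member's, goes from -3.0 kcal/mol to -2.1 kcal/mol: a move of 0.9 kcal/mol. Among 155 counted pairs that 129 reactions of the class form, the sizes of the moves have these medians: 0.6 kcal/mol for a barrier, 0.5 kcal/mol for a gap; for eight of ten gaps the move is 1.0 kcal/mol or less; among the 65 pairs with a called gap in electronic energy the order is the same in free energy for 55, the other way round for none and too close to call for 10; this pair is among those counted. Where a further pair of the class comes in, the gap in electronic energy stands for the gap in free energy, give or take 1.0 kcal/mol in eight cases of ten; against a gap's 0.5 kcal/mol, a barrier's own median move is 0.6 kcal/mol: more, but not twice as much; none of these numbers says how accurate the harmonic treatment is. This pair's own move of the gap, 0.9 kcal/mol, lies within the 1.0 kcal/mol that covers eight cases of ten; the 3,5-difluorophenyl member has the lower barrier in electronic energy and in free energy alike: the order holds.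

How often such an estimate holds was counted on some computed cases of the class; for further cases it may hold less often.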